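`CC(=O)[CH:6]=[N+:7]=[N-:4].C[C:3]([N+](=O)[O-])=[CH2:9]`

Start with the ring of five reacting atoms at the saddle point, C6, N7, N4, C3 and C9, in the step `CC(=O)[CH:6]=[N+:7]=[N-:4].C[C:3]([N+](=O)[O-])=[CH2:9]>>CC(=O)[C@@H:6]1[N:7]=[N:4][C@@:3](C)([N+](=O)[O-])[CH2:9]1`. The calculation describes the acetyl carbonyl group at this saddle point as s-cis to the reacting C6-N7 double bond. What are the two partners? On the left stands `CC(=O)[CH:6]=[N+:7]=[N-:4]`: C6 carries one hydrogen and an acetyl group and is double-bonded to N7, and N7 is double-bonded in turn to the terminal N4. N7 bears the formal plus charge, N4 the formal minus. Beside it stands `[CH2:9]=[C:3](C)[N+](=O)[O-]`: C3 carries a methyl group and a nitro group and is double-bonded to the methylene end, C9.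

Which atoms meet? Read the product, `CC(=O)[C@H:6]1[CH2:9][C@:3](C)([N+](=O)[O-])[N:4]=[N:7]1`, and you find C6 bonded to C9 and N4 bonded to C3. So C6-C9 and N4-C3 are the two new bonds, and each end of the chain of C6, N7 and N4 gains a partner from the double bond of the other molecule. What becomes of the old double bonds? C6-N7 drops to a single bond, and C9-C3 drops to a single bond. N7-N4 is drawn as a double bond on both sides of the arrow. And the formal charges on N7 and N4? The product as drawn has none on either atom, and both nitrogens belong to a five-membered ring. C9 is now a methylene group between C6 and C3, and both C6 and C3 are stereocentres.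

No structure was relaxed in a solvent: each number there rests on single points at the gas-phase geometries and is set against the gas phase; energies are electronic, at B3LYP-D3(BJ)/def2-SVP, the barrier counted from the complex of the two partners; 0.5 kcal/mol or less counts as about the same. For this step the calculation finds a barrier of 18.6 kcal/mol in the gas phase. Acetonitrile lowers the barrier by 2.3 kcal/mol in the conductor-like model and lowers it by 3.4 kcal/mol in SMD. The acetyl group stays on C6 in the product as drawn. Toluene lowers the barrier by 1.1 kcal/mol in the conductor-like model and lowers it by 1.5 kcal/mol in SMD. The nitro group likewise stays on C3. Of the two solvents in the conductor-like model, acetonitrile gives the lower barrier, by 1.2 kcal/mol. By charge is meant the IAO charge. The labelled atoms are C6, N7, N4, C3 and C9 as drawn: at them C6-C9 and N4-C3 form, C6-N7 and C9-C3 drop to single bonds, and N7-N4 is the bond between the two nitrogens, drawn double on both sides. The labelled atoms bear 0.28 e less charge, whatever its sign, at the transition state than at the reactant end of the path. Of every 100 steps computed alike whose labelled atoms bear over 0.10 e less charge, signs aside, at the transition state, acetonitrile in the conductor-like model lowers the barrier in 31, leaves it about the same in 36 and raises it in 33: this step is one of the 31 with the lower barrier; in SMD acetonitrile lowers this step's barrier.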